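How far apart do two calculations put the barrier of this step, and what should I allow for on the next step of its kind?

Start with the drawing and with what sits on the atoms that react: `C[C:4](=O)[N:2](C)/[C:6](C)=[N:9]/c1ccncc1>>C[C:4](=O)[N:9](c1ccncc1)/[C:6](C)=[N:2]/C`. As drawn, from left to right, this step is a 1,3-shift of an acyl group between the two nitrogens of an amidine.

Now take the reactant atom by atom. N2 carries three groups: a methyl group, the acetyl carbon C4 and the amidine carbon C6. C4 bears a methyl group and a doubly bonded oxygen, and its third bond runs to N2. C6 bears a methyl group of its own, a single bond to N2 and a double bond to N9. N9 carries a pyridine ring, attached through the ring carbon para to the ring nitrogen. That ring has six atoms, five carbons and one nitrogen. Neither amidine nitrogen carries a hydrogen, and the structure as drawn has no formal charge on any atom.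

Four bonds change in this step. C4-N9 forms and C4-N2 breaks. N2-C6 rises to a double bond, and C6-N9 drops to a single bond. Two of these four bonds belong to C4, and the other two belong to C6. The carbon-oxygen double bond at C4 and the bonds of the pyridine ring are drawn unchanged on both sides.

What is new in the product is the acetyl group on N9, which now bears the ring, C4 and C6, while N2 now bears its methyl group and a double bond to C6.

Both barriers are electronic energies in the gas phase, counted from the reactant at its lowest located minimum, on geometries from B3LYP-D3(BJ)/def2-SVP. This step's barrier is 33.1 kcal/mol at M06-2X/def2-TZVP and 31.9 kcal/mol at ωB97M-V/def2-TZVP: it moves by -1.2 kcal/mol. Of its class 49 steps are computed alike: for them that move has a median of -1.7 kcal/mol, and eight of ten lie between -2.0 kcal/mol and -1.3 kcal/mol: this step lies over the upper end of that span. The barrier at M06-2X/def2-TZVP with the class's median added came within 0.4 kcal/mol of the barrier at ωB97M-V/def2-TZVP in eight of ten or more of these steps: allow for as much on a next step of the class. This step's own sum, 31.4 kcal/mol, misses its barrier at ωB97M-V/def2-TZVP by 0.5 kcal/mol: more than the allowance; with nothing added the two barriers lie 1.2 kcal/mol apart; this step is itself among the 49 steps counted.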